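In `C/[C:7](=[CH:4]/[CH:8]=O)[NH:1]O>>C[C:7]#[CH:4].O=[CH:8][NH:1]O`, the bond N1-C8 has to be made, and the bonds C8-C4 and N1-C7 have to be broken. The bonds that change in this step: a carbon-nitrogen bond forms, a carbon-carbon bond breaks, a carbon-nitrogen bond breaks and a carbon-carbon double bond becomes a triple bond; the members of its class, steps that start from one molecule, drawn from a public data set and recomputed here, share this pattern. Of a structure only the changing bonds, and which of them have an atom in common, decide on membership; 10 non-hydrogen atoms is the largest member's size. The reactant is one open-chain molecule, an unsaturated aldehyde whose chain runs C7, C4, C8. C7 carries a methyl group and N1, and a double bond joins it to C4. C4 bears one hydrogen and C8. C8 is the aldehyde carbon, with one hydrogen and a double bond to oxygen. N1 bears one hydrogen and a hydroxyl group: the nitrogen end of the molecule is a hydroxylamine unit attached to C7. The two bonds that break stand on the two ends of the double bond, C8-C4 at C4 and N1-C7 at C7. Their outer atoms, C8 and N1, are the pair joined by the new bond. At the saddle point the reacting atoms N1, C7, C4 and C8 form a ring of four atoms. The step gives two molecules. One is propyne: C7-C4 rises to a triple bond, C4 now bears only its hydrogen and C7 only its methyl group beside that triple bond. The other is a formamide with a hydroxyl group on N1: C8 now bears N1 in place of C4, and N1 bears C8 in place of C7. The two barriers told here count from the minimum at the reactant end of the path; in this class one molecule passes through the saddle point; all at B3LYP-D3(BJ)/def2-SVP, geometries and harmonic frequencies too, as an ideal gas at 298.15 K and 1 atm. Zero-point energy, thermal enthalpy and entropy all change on the way up; the first two changes, and minus the temperature times the third, make the electronic barrier a free energy of activation. For this step the calculation gives 87.4 kcal/mol in electronic energy and 85.1 kcal/mol in free energy: its correction is -2.3 kcal/mol. Among 50 steps of this class the correction runs from -4.0 kcal/mol to -1.3 kcal/mol in four cases of five, with -2.6 kcal/mol as its median; the step told here lies inside that range. With 2.6 kcal/mol taken off, the electronic barrier met the barrier in free energy within 1.4 kcal/mol in at least four of five counted steps; the same serves for a further step of the class. Applied here the rule yields 84.8 kcal/mol, the calculation 85.1 kcal/mol; that leaves 0.3 kcal/mol, which is inside the margin.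

How often such an estimate holds was counted on some computed cases of the class; for further cases it may hold less often.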